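Two molecules, and two ways to join them: the same azide `Fc1c(F)c(F)c([N:2]=[N+:7]=[N-:6])c(F)c1F` and the same alkene `CO/[CH:9]=[CH:8]/C` stand at the start of both paths, and the paths part over which nitrogen goes to which carbon. Read the atoms with care. In the azide, N2 carries the pentafluorophenyl ring, N7 stands in the middle of the chain and N6 is its terminal nitrogen. In the alkene, C9 carries the methoxy group and C8 the methyl group.

One path is drawn `Fc1c(F)c(F)c([N:2]=[N+:7]=[N-:6])c(F)c1F.CO/[CH:9]=[CH:8]/C>>CO[C@@H:9]1[N:2](c2c(F)c(F)c(F)c(F)c2F)[N:7]=[N:6][C@H:8]1C`. Here N2-C9 forms and N6-C8 forms. The methoxy-bearing carbon ends at the substituted nitrogen. The other path is drawn `Fc1c(F)c(F)c([N:2]=[N+:7]=[N-:6])c(F)c1F.CO/[CH:9]=[CH:8]/C>>CO[C@H:9]1[N:6]=[N:7][N:2](c2c(F)c(F)c(F)c(F)c2F)[C@@H:8]1C`. There N2-C8 forms and N6-C9 forms, and the methoxy-bearing carbon ends at the terminal nitrogen. Both products hold a ring of five atoms, made of N2, N7, N6 and the two carbons. In each, the bond between C8 and C9 drops to a single bond, and N2-N7 drops to a single bond.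

What has to be known to tell these two drawings apart? How far have the new bonds come at each transition state, how high is each barrier, and where does the charge sit on the reacting atoms?

Two words need a definition here: by bond order is meant the Wiberg bond order in the IAO basis, by charge the IAO charge, at B3LYP-D3(BJ)/def2-SVP. At each transition state the reacting atoms form a ring of five atoms. How far along are the forming bonds? On average the two forming bonds stand at 33% of their change in bond order at the transition state of the methoxy-bearing carbon at substituted nitrogen path, and on average the two forming bonds stand at 35% of their change in bond order at the transition state of the methoxy-bearing carbon at terminal nitrogen path. Does that place the saddle points nearer the reactants or nearer the products? The transition state is early in both paths.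

Now the heights. Energies are given in electronic energy at ωB97M-V/def2-TZVP//B3LYP-D3(BJ)/def2-SVP in the gas phase and a barrier is counted from the separated molecules, unless something else is named. How high is each barrier from the common zero? From the methoxy-bearing carbon at terminal nitrogen path to the methoxy-bearing carbon at substituted nitrogen path the barrier in electronic energy above the separated molecules at ωB97M-V/def2-TZVP//B3LYP-D3(BJ)/def2-SVP in the gas phase goes down by 4.2 kcal/mol, from 20.3 kcal/mol to 16.1 kcal/mol. At the fork, the methoxy-bearing carbon at substituted nitrogen path is favoured over the methoxy-bearing carbon at terminal nitrogen path, of the paths computed.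

Is the order of the two barriers tied to one set of energies? The barrier in electronic energy above the separated molecules at B3LYP-D3(BJ)/def2-SVP in the gas phase on the methoxy-bearing carbon at substituted nitrogen path, 9.5 kcal/mol, is lower than that on the methoxy-bearing carbon at terminal nitrogen path, 13.4 kcal/mol. And the products themselves? The reaction energy in electronic energy between the separate, relaxed molecules of the two sides at ωB97M-V/def2-TZVP//B3LYP-D3(BJ)/def2-SVP in the gas phase on the methoxy-bearing carbon at substituted nitrogen path, -34.2 kcal/mol, is lower than that on the methoxy-bearing carbon at terminal nitrogen path, -31.5 kcal/mol.

What sets the two transition states apart? Do the two new bonds of a path keep pace at the saddle point? The synchronicity at the transition state of the methoxy-bearing carbon at substituted nitrogen path, 0.70, is smaller than that at the transition state of the methoxy-bearing carbon at terminal nitrogen path, 0.94. Which bond has come further on the path with the smaller synchronicity? N6-C8 is further along than N2-C9 at the transition state of the methoxy-bearing carbon at substituted nitrogen path.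

Then the charge, atom by atom. Start with the carbons, where the optimised structure has 0.12 e on C9 at the transition state of the methoxy-bearing carbon at substituted nitrogen path and -0.17 e on C8. The matching carbons of the rival structure have 0.06 e on C9 at the transition state of the methoxy-bearing carbon at terminal nitrogen path and -0.09 e on C8. Next comes N6, with -0.16 e on N6 at the transition state of the methoxy-bearing carbon at substituted nitrogen path, and beside it stands -0.18 e on N6 at the transition state of the methoxy-bearing carbon at terminal nitrogen path. The atom that remains is N2: the charge on N2 at the transition state of the methoxy-bearing carbon at substituted nitrogen path, -0.24 e, is more negative than that at the transition state of the methoxy-bearing carbon at terminal nitrogen path, -0.18 e. Does the barrier in this pair go along with the charge on N2? In this pair the lower barrier in electronic energy above the separated molecules at ωB97M-V/def2-TZVP//B3LYP-D3(BJ)/def2-SVP in the gas phase goes with the more negative charge on N2 at the transition state.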